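`C[C:2]#[CH:4].c1cc([S:3][OH:7])ccn1`

C4-H7, C2-S3 and O7-H7 are the bonds at stake in `C[C:2]#[CH:4].c1cc([S:3][OH:7])ccn1>>C[C:2](=[CH2:4])[S@:3](c1ccncc1)=[O:7]`. As drawn, from left to right, this step is a syn addition of a sulfenic acid to an alkyne over five centres, giving the vinyl sulfoxide. The alkyne `[CH:4]#[C:2]C` is propyne: C2 carries the methyl group, and C4 is the terminal carbon with its own hydrogen. The sulfenic acid `[OH:7][S:3]c1ccncc1` has a six-membered pyridine ring, and S3 stands on the ring carbon para to the ring nitrogen. S3 is bonded to that carbon and to O7, and O7 carries H7. O7-H7 breaks, and H7 passes to C4 in the new bond C4-H7. The new bond C2-S3 puts sulfur on the internal alkyne carbon. In the product `[CH2:4]=[C:2](C)[S@@:3](=[O:7])c1ccncc1`, C4-C2 is drawn as a double bond, with C4 a methylene end holding H7 and its original hydrogen. S3 now bears the pyridine ring, C2 and O7, with the sulfur-oxygen bond drawn double, and it is drawn as a stereocentre of one configuration. Barriers from the separated molecules, in electronic energy, in the gas phase, on geometries optimised at B3LYP-D3(BJ)/def2-SVP. Between M06-2X/def2-TZVP and ωB97M-V/def2-TZVP this step's barrier moves by -1.1 kcal/mol: from 15.1 kcal/mol to 14.0 kcal/mol. That move has a median of -0.6 kcal/mol in its class (338 steps computed alike) and runs from -1.1 kcal/mol to -0.3 kcal/mol in eight of ten: this step lies at the lower edge of that span. A next step of this class computed alike: its barrier at M06-2X/def2-TZVP plus the class's median, give or take 0.5 kcal/mol, is what to expect at ωB97M-V/def2-TZVP: it held in eight of ten or more of these steps. Taken as it is, this step's barrier at M06-2X/def2-TZVP misses the one at ωB97M-V/def2-TZVP by 1.1 kcal/mol; once the median is added the distance is 0.5 kcal/mol (the sum: 14.5 kcal/mol): within the allowance. This step is one of the 338 steps counted.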